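How far has each of the two new bonds come by the time you reach the saddle point of this step? Start from the drawing: `CS(=O)(=O)[N:9]=[N+:8]=[N-:2].CCO[C:7]#[CH:3]>>CCO[c:7]1[n:2][n:8][n:9](S(C)(=O)=O)[cH:3]1`. As drawn, from left to right, this step is a 1,3-dipolar cycloaddition of an azide to an alkyne. Partner A is `CS(=O)(=O)[N:9]=[N+:8]=[N-:2]`, which bears N2, N8 and N9, and partner B is `[CH:3]#[C:7]OCC`, which bears C3 and C7.

Now read the atoms off with me. Which bonds have to form? N9-C3 forms, and N2-C7 forms. Nothing in the drawing has to break. The product is a five-membered ring. What sits on the reacting atoms? N9 carries the sulfonyl group, C7 carries the ethoxy group, and C3 carries a hydrogen, while N8 stands between N9 and N2. So the two ends of each partner differ, and that leaves you with real questions. Does one new bond run ahead of the other? Which partner hands over electrons? And what becomes of N8-N2 and C3-C7 on the way?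

Go to the saddle point now. The optimised structure there has lengths of 2.17 Å for N9-C3 and 2.26 Å for N2-C7 at the transition state and a single imaginary frequency of 462i cm-1. For comparison, the finished ring has N9-C3 measuring 1.37 Å at the product end of the path and N2-C7 measuring 1.36 Å.

Next, the bonding itself. By bond order is meant the Wiberg bond order in the IAO basis, by charge the IAO charge, at B3LYP-D3(BJ)/def2-SVP. At the saddle point you find N9-C3 with a bond order of 0.29 at the transition state and N2-C7 with a bond order of 0.27. On average the two forming bonds stand at 22% of their change in bond order. So which bond has come further? At the transition state, N9-C3 and N2-C7 are about equally far along. The saddle point is early, and the path has a single stage.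

Now look at the two bonds inside the partners: the same structure has N8-N2 with a bond order of 2.17 at the transition state and C3-C7 with a bond order of 2.40.

Which partner gives electrons? Partner B has given up 0.09 e of charge at the transition state, and partner A has taken up 0.09 e of charge at the transition state.

That leaves the energy. How high is the climb, and where does the step end? Here the level is ωB97M-V/def2-TZVP//B3LYP-D3(BJ)/def2-SVP in the gas phase, energies are told in electronic energy with zero-point energy and a barrier is measured from the complex of the two partners, save where something else is named. The calculation gives you a barrier of 27.1 kcal/mol in electronic energy with zero-point energy above the complex of the two partners at ωB97M-V/def2-TZVP//B3LYP-D3(BJ)/def2-SVP in the gas phase. At the end of the step stands a -64.7 kcal/mol reaction energy in electronic energy with zero-point energy between the minima at the two ends of the path at ωB97M-V/def2-TZVP//B3LYP-D3(BJ)/def2-SVP in the gas phase.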